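Which bonds must be made and which broken, between which named atoms, in `COC(=O)[CH2:7][C:1]1([N+:6](=[O:4])[O-:5])CCC1>>COC(=O)[CH:7]=[C:1]1CCC1.[N:6](=[O:4])[OH:5]`? As drawn, from left to right, this step is a five-centre loss of nitrous acid from a nitroalkane. The new bond on the product side is H7-O5, and the bonds that are gone are H7-C7 and C1-N6. H7 passes from C7 to O5, and C7-C1 rises to a double bond. The reactant is a nitroalkane and a methyl ester. Its ring is a cyclobutane of four carbons. C1 is a ring carbon that bears the nitro group through N6 and the side chain through C7, and it carries no hydrogen. C7 is a methylene carbon between C1 and the carbonyl carbon of the ester group, with H7 as one of its two hydrogens. In the nitro group N6 has a formal positive charge and O5 a formal negative charge, while O4 is the doubly bonded oxygen. One product is an unsaturated methyl ester: C7 bears the ester group, one hydrogen and the double bond to C1, which stands outside the ring. The other product is nitrous acid, a neutral molecule in which O5 carries the former H7 and N6 has no formal charge. All energies are electronic energies in the gas phase; both levels are run on one set of geometries, from B3LYP-D3(BJ)/def2-SVP; a reaction energy is the difference between the separate, relaxed molecules of the two sides. At B3LYP-D3(BJ)/def2-SVP this step's reaction energy is 25.6 kcal/mol; at ωB97M-V/def2-TZVP it is 21.1 kcal/mol; that is a shift of -4.5 kcal/mol. Within the class, over 94 counted steps, the shift has its median at -5.3 kcal/mol; -6.1 kcal/mol to -4.4 kcal/mol holds eight of ten; among those counted, this step lies inside that span. Given a further step of the class, take 5.3 kcal/mol off its reaction energy at B3LYP-D3(BJ)/def2-SVP to estimate the one at ωB97M-V/def2-TZVP; 0.9 kcal/mol is the margin (how far that span reaches from its median); it is the shift's spread that the margin measures: how near either level comes to the true value is another matter. For this step the rule yields 25.6 kcal/mol less 5.3 kcal/mol, that is 20.3 kcal/mol, against 21.1 kcal/mol at ωB97M-V/def2-TZVP; the difference, 0.8 kcal/mol, is inside the margin; if the 5.3 kcal/mol is left out, the gap comes to 4.5 kcal/mol.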